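`C[Si](C)(C)O/[CH:8]=[CH:9]/[CH2:2][S:4][C:3]#[N:5]`

Start with what hangs on the chain. A trimethylsilyloxy group sits on C8, and C8 is double-bonded to C9. C9 is joined to the methylene carbon C2, C2 carries the sulfur S4, and S4 holds a cyano group, with C3 triple-bonded to N5. The reaction as drawn is `C[Si](C)(C)O/[CH:8]=[CH:9]/[CH2:2][S:4][C:3]#[N:5]>>C[Si](C)(C)O[C@H:8]([CH:9]=[CH2:2])[N:5]=[C:3]=[S:4]`. On the right-hand side N5 is attached to C8, which still carries the silyloxy oxygen, and S4 has left C2. N5-C8 forms and S4-C2 breaks. C2-C9 rises to a double bond, and C9-C8 drops to a single bond. C3-S4 rises to a double bond, and C3 stays attached to N5, now by a double bond.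

The step drawn here, read from left to right, is a [3,3]-sigmatropic rearrangement of an allylic cyanate or thiocyanate to an isocyanate or isothiocyanate.

The saddle point and the minima on both sides were optimised at B3LYP-D3(BJ)/def2-SVP, and at the saddle point the reacting atoms form a ring of six atoms. Anyone planning this step wants a figure for the barrier. How high is it on these structures? And what does it come to at B3LYP/def2-SVP and at B3LYP-D3(BJ)/6-31G(d)?

Read every energy as electronic energy at B3LYP-D3(BJ)/def2-SVP in the gas phase unless the sentence names something else, and every barrier as measured from the reactant at its lowest located minimum. The optimised structures give a barrier in electronic energy above the reactant at its lowest located minimum at B3LYP-D3(BJ)/def2-SVP in the gas phase that comes to 9.8 kcal/mol. A single point on those same structures yields a barrier in electronic energy above the reactant at its lowest located minimum at B3LYP/def2-SVP//B3LYP-D3(BJ)/def2-SVP in the gas phase that comes to 10.7 kcal/mol. Changing the basis set, a further single point yields a barrier in electronic energy above the reactant at its lowest located minimum at B3LYP-D3(BJ)/6-31G(d)//B3LYP-D3(BJ)/def2-SVP in the gas phase that comes to 9.8 kcal/mol.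

Now the other end of the path, the product set against the reactant. The optimised structures give a -6.7 kcal/mol reaction energy in electronic energy between the reactant and the product, each at its lowest located minimum at B3LYP-D3(BJ)/def2-SVP in the gas phase. The first single point yields a -7.6 kcal/mol reaction energy in electronic energy between the reactant and the product, each at its lowest located minimum at B3LYP/def2-SVP//B3LYP-D3(BJ)/def2-SVP in the gas phase. The second yields a -4.7 kcal/mol reaction energy in electronic energy between the reactant and the product, each at its lowest located minimum at B3LYP-D3(BJ)/6-31G(d)//B3LYP-D3(BJ)/def2-SVP in the gas phase.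

How far does each single-point barrier sit from the figure on the optimised structures? Taking the levels in the same order, going from B3LYP-D3(BJ)/def2-SVP to B3LYP/def2-SVP//B3LYP-D3(BJ)/def2-SVP, in electronic energy in the gas phase, moves the barrier, counted from the reactant at its lowest located minimum, by 0.9 kcal/mol, which counts as about the same. Then, for the change of basis set, going from B3LYP-D3(BJ)/def2-SVP to B3LYP-D3(BJ)/6-31G(d)//B3LYP-D3(BJ)/def2-SVP, in electronic energy in the gas phase, moves the barrier, counted from the reactant at its lowest located minimum, by 0.0 kcal/mol, which counts as about the same.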